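`COc1ccc(/[CH:6]=[CH:5]\[CH2:9][O:1][C:2](C(F)(F)F)=[NH:3])cc1`

What has to happen to N3-C6 and O1-C9 in this step: `COc1ccc(/[CH:6]=[CH:5]\[CH2:9][O:1][C:2](C(F)(F)F)=[NH:3])cc1>>COc1ccc([C@@H:6]([CH:5]=[CH2:9])[NH:3][C:2](C(F)(F)F)=[O:1])cc1`?

N3-C6 has to be made, and O1-C9 has to be broken. The step drawn here, read from left to right, is a [3,3]-sigmatropic rearrangement of an allylic imidate to an amide (the Overman type).

On the left stands the imidate `COc1ccc(/[CH:6]=[CH:5]\[CH2:9][O:1][C:2](=[NH:3])C(F)(F)F)cc1`. Its C2 carries the trifluoromethyl group, a double bond to N3 and a single bond to O1, and N3 bears one hydrogen. O1 is bonded to two carbons, C2 and the methylene carbon C9. C9 is joined to C5, and C5 is joined to C6 by a double bond. C5 and C6 bear one hydrogen each, and C6 also carries a para-methoxyphenyl ring. Across that double bond, the ring on C6 and the carbon C9 on C5 are drawn cis.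

On the right stands the amide `[CH2:9]=[CH:5][C@@H:6]([NH:3][C:2](=[O:1])C(F)(F)F)c1ccc(OC)cc1`. C2-O1 rises to a double bond and N3-C2 drops to a single bond, which gives O1 a single partner, C2, and gives N3 two carbon partners, C2 and C6, beside its one hydrogen. At the other end of the chain, C9-C5 rises to a double bond and C5-C6 drops to a single bond. C5 and C9 now make up a terminal vinyl group, with C9 as its methylene end. C6 holds four different groups: a hydrogen, the para-methoxyphenyl ring, N3 and C5. It is drawn as a stereocentre with one configuration.

The energies are electronic, in the gas phase; a reaction energy is the difference between the reactant and the product, each at its lowest located minimum; the geometries come from B3LYP-D3(BJ)/def2-SVP and stay the same at both levels. From B3LYP-D3(BJ)/def2-SVP to B3LYP-D3(BJ)/def2-TZVP this step's reaction energy goes from -16.7 kcal/mol to -17.2 kcal/mol: a shift of -0.5 kcal/mol. Over 279 counted steps of this class, shifts run from +0.6 kcal/mol to +2.5 kcal/mol in eight cases of ten, with a median of +1.6 kcal/mol; among those counted, this step lies under that span. On a further step of the class, the estimate of the reaction energy at B3LYP-D3(BJ)/def2-TZVP is the value at B3LYP-D3(BJ)/def2-SVP plus 1.6 kcal/mol, with a margin of 1.0 kcal/mol, as far as that span reaches from the median; such a margin covers the move from one level to the other and says nothing of the error left at the second. For this step the rule yields -16.7 kcal/mol plus 1.6 kcal/mol, that is -15.1 kcal/mol; the calculation at B3LYP-D3(BJ)/def2-TZVP has -17.2 kcal/mol; the two values lie 2.1 kcal/mol apart, outside the margin.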